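Which groups sit on the reacting atoms? The drawing settles that much: `O=[CH:9][CH2:1]CO>>[H][H].O=[C:9]=[CH:1]CO`. C9 is an aldehyde carbon: it carries the doubly bonded oxygen and H9. Its neighbour C1 carries H1, a second hydrogen and the hydroxymethyl group. On the far side of the arrow stand `[H][H]` and `O=[C:9]=[CH:1]CO`, with C1 and C9 joined by a double bond and the oxygen still on C9.

What has to happen to get from one side to the other? C1-H1 breaks, C9-H9 breaks, H1-H9 forms, and C1-C9 rises to a double bond. The hydroxymethyl group looks the same on both sides. At the transition state the reacting atoms C1, C9, H1 and H9 form a ring of four atoms.

What would one guess from this alone? The forecaster reasoned that the two hydrogens on adjacent carbons would have to come close enough to bond while both carbon-hydrogen bonds stretched. It argued that the ring would give poor overlap for the new bond between the hydrogens. It thought the hydroxymethyl group and the carbonyl oxygen would lower that cost only a little, and it concluded with a figure for the barrier. The forecaster expected the sequence to open with C1-H1. It thought H1 would leave with protic character, and it thought C9 would keep H9 more tightly as a hydride-like atom. H1-H9 should then form only once both hydrogens had moved. The forecaster expected the reaction to be strongly endothermic, and it inferred a late transition state resembling the products. A single stage was expected as well, with one saddle and no hidden intermediate or shoulder.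

Now to the calculation, one question at a time. Before a height can be compared with anything, its terms have to be fixed: unless something else is named, an energy here is an electronic energy at B3LYP-D3(BJ)/def2-SVP in the gas phase, and a barrier is counted from the minimum at the reactant end of the path. Talk of how far a bond has changed needs a yardstick too: charges are IAO charges and bond orders are Wiberg bond orders in the IAO basis.

First question: how high is the barrier? The climb comes out as a barrier of 81.2 kcal/mol in electronic energy above the minimum at the reactant end of the path at B3LYP-D3(BJ)/def2-SVP in the gas phase. A sceptic wants a second opinion on that figure. Beside it stands a barrier of 84.5 kcal/mol in electronic energy above the minimum at the reactant end of the path at ωB97M-V/def2-TZVP//B3LYP-D3(BJ)/def2-SVP in the gas phase. The blind forecast of 80.0 kcal/mol for the barrier in electronic energy above the minimum at the reactant end of the path at B3LYP-D3(BJ)/def2-SVP in the gas phase lies 1.2 kcal/mol under the calculated value and counts as a hit.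

Second question: where on the path does the transition state lie? The transition state comes at 48% of the stretch of the path in which the bonds change. A position on a scale says little until the atoms are inspected there. The things to look at are the three distances around the ring, C1-H1, C9-H9 and H1-H9, each with its bond order: 48% into the stretch of the path in which the bonds change, the electronic energy at B3LYP-D3(BJ)/def2-SVP in the gas phase stands at 81.2 kcal/mol above the minimum at the reactant end of the path; H1-H9 is 1.09 Å long (bond order 0.20), C1-H1 is 1.79 Å long (0.20), C9-H9 is 1.24 Å long (0.57). On the matter of position, the blind forecast that the transition state would be late does not hold: judged by how far the bond changes have come, the transition state is central.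

Third question: do the bonds change together or one after the other? One snapshot cannot settle that. Each bond needs its own mark on the scale. Start with the two bonds on H1. C1-H1 is half changed at 29% of the stretch of the path in which the bonds change, and H1-H9 is half changed at 63% of that stretch. Turning to the sequence of this pair, the blind forecast that C1-H1 would change before H1-H9 along the path holds: along the path H1-H9 lags behind C1-H1. The remaining bond to ask about is C9-H9. C9-H9 is half changed at 56% of the stretch of the path in which the bonds change, and along the path C1-H1 changes before C9-H9. The same question can be put at the transition state alone. At the transition state, C1-H1 is further along than H1-H9, and C1-H1 is further along than C9-H9 at the transition state. Does the path break up anywhere between these marks, into a second stage? The blind forecast that the path would run in one stage holds: along the path the bonds change in one stage.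

Last question: what does the far side of the stretch look like? H1-H9 is the bond to watch here, beside C1-H1 and C9-H9: 95% into the stretch of the path in which the bonds change, the electronic energy at B3LYP-D3(BJ)/def2-SVP in the gas phase stands at 55.7 kcal/mol above the minimum at the reactant end of the path; H1-H9 is 0.76 Å long (bond order 0.88), C1-H1 is 2.39 Å long (0.01), C9-H9 is 1.90 Å long (0.07). A caution: the point at 95% of that stretch is not the path's end: its energy stands 22.1 kcal/mol above the minimum at the product end of the path. The calculation closes with a reaction energy of 33.6 kcal/mol in electronic energy between the minima at the two ends of the path at B3LYP-D3(BJ)/def2-SVP in the gas phase.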